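The question is by what course the fluoroketene `O=[C:7]=[CH:6]F` adds to the aldehyde `[O:3]=[CH:4]CC1CCCC1` to give the lactone `O=C1O[C@@H](CC2CCCC2)[C@H]1F`, where the transition state lies, and how high the barrier is.

On the ketene, C6 carries one fluorine and one hydrogen and is doubly bonded to C7, which carries the ketene oxygen. On the aldehyde, C4 carries one hydrogen and is doubly bonded to O3. Its third neighbour is a methylene group, and that methylene group is attached to a cyclopentane ring. The product has a four-membered ring of three carbons and one oxygen. In that product C6-C4 and C7-O3 are the new bonds, while C6-C7 drops to a single bond and C4-O3 drops to a single bond. Two bonds form and none breaks.

From these structures one would expect the first contact to be between O3 and C7. The forecaster reasoned that C7 would be strongly electrophilic because it stands between the ketene oxygen and a carbon-carbon double bond. It expected the fluorine on C6 to make C7 an even better acceptor. The lone pairs of O3 should reach toward C7 and build up a charge-separated arrangement, with an oxocarbenium-like centre at C4. Only then should C6 swing toward C4 to close the ring. The forecaster concluded that C7-O3 would change before C6-C4. It pictured one saddle point on a path that would run in two stages. The forecaster pictured C7-O3 largely formed at that saddle and C6-C4 barely begun, and it judged that the transition state would be central. The forecaster argued that two pi systems would have to reorganise along a twisted approach. In the forecaster's view that reorganisation would set the height of the barrier, and the fluorine would lower it.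

The calculation now takes over, from the reactant end of the path to the product end. For the energies that come, barriers are counted from the complex of the two partners; unless something else is named they are given in electronic energy, in the gas phase, at B3LYP-D3(BJ)/def2-SVP. For the bonds, by bond order is meant the Wiberg bond order in the IAO basis, by charge the IAO charge.

Where does the transition state lie? The transition state comes at 25% of the stretch of the path in which the bonds change. The two forming bonds are what there is to look at there, and at 25% of the stretch of the path in which the bonds change the electronic energy at B3LYP-D3(BJ)/def2-SVP in the gas phase is 15.8 kcal/mol above the complex of the two partners, with C6-C4 at 2.38 Å (bond order 0.23), C7-O3 at 1.84 Å (0.38). That saddle point stands for a 15.8 kcal/mol barrier in electronic energy above the complex of the two partners at B3LYP-D3(BJ)/def2-SVP in the gas phase. Beside it the calculation also has a 17.6 kcal/mol barrier in electronic energy above the complex of the two partners at ωB97M-V/def2-TZVP//B3LYP-D3(BJ)/def2-SVP in the gas phase. Turning to the height of the climb, the blind forecast of 27.0 kcal/mol for the barrier in electronic energy above the complex of the two partners at B3LYP-D3(BJ)/def2-SVP in the gas phase lies 11.2 kcal/mol over the calculated value. The blind forecast that the transition state would be central does not hold: judged by how far the bond changes have come, the transition state is early.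

The same two bonds are the ones to inspect near the product end, where at 98% of the stretch of the path in which the bonds change the electronic energy at B3LYP-D3(BJ)/def2-SVP in the gas phase is 24.5 kcal/mol below the complex of the two partners, with C6-C4 at 1.58 Å (bond order 0.92), C7-O3 at 1.39 Å (0.99).

Do the bonds change together or one after the other? The blind forecast that C7-O3 would change before C6-C4 along the path has the numbers leaning in its favour: they put C7-O3 ahead at the transition state, though not by enough on every measure for a firm call. The forecast that the path would run in two stages does not hold: the path runs in one stage.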